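Let us begin with what the forecaster could see, and what it could not. It had the drawn structures, the two bonds that change, the level and the medium, and it had no number from the calculation. We can stand at the same board and read the same drawing. We write the step out as `COc1cccc(-c2cc[c:8]([N+:9]#[C-:6])cc2)c1>>COc1cccc(-c2cc[c:8]([C:6]#[N:9])cc2)c1`. A biphenyl sits in front of us: one ring carries a methoxy group meta to the bond between the rings, and on the other ring, para to that bond, stands C8. In the reactant C8 is bonded to N9, and N9 carries C6 at the end of a triple bond, with a formal plus on N9 and a formal minus on C6. In the product the two atoms are attached the other way round: C8 is bonded to C6, and C6 carries N9 at the end of the triple bond, with no formal charges left. So C8-C6 forms and C8-N9 breaks. Nothing is added and nothing leaves, so reactant and product hold the same atoms, and the methoxy-bearing ring appears unchanged on both sides.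

The step drawn here, read from left to right, is a rearrangement of an isocyanide to a nitrile.

The forecaster pictured a three-membered arrangement at the saddle point, with C8 bound to both N9 and C6. It reasoned that the triple bond between C6 and N9 would be retained throughout. The forecaster expected the cost to come from C8, which would have to bridge the cyano fragment while partly losing conjugation with the ring. The forecaster judged the methoxy-bearing ring to be remote from the reacting centre, and it expected only a slight effect on the barrier. It guessed a figure for the barrier from that picture. For the geometry the forecaster expected a roughly symmetric bridge, with both ends of the cyano unit near C8. It guessed a length for each of the two changing bonds to suit that bridge. The forecaster reasoned that the two bonds should be comparably developed at the saddle point, and it concluded that the transition state should be central.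

Now we turn to the calculation and take the height of the climb. Unless something else is named, an energy here is an electronic energy at ωB97M-V/def2-TZVP on geometries from B3LYP-D3(BJ)/def2-SVP in the gas phase, and a barrier is counted from the reactant at its lowest located minimum. The calculation gives a barrier in electronic energy above the reactant at its lowest located minimum at ωB97M-V/def2-TZVP//B3LYP-D3(BJ)/def2-SVP in the gas phase that comes to 37.2 kcal/mol. The blind forecast of 38.0 kcal/mol for the barrier in electronic energy above the reactant at its lowest located minimum at ωB97M-V/def2-TZVP//B3LYP-D3(BJ)/def2-SVP in the gas phase lies 0.8 kcal/mol over the calculated value and counts as a hit. For the two ends of the step we have a -19.9 kcal/mol reaction energy in electronic energy between the separate, relaxed molecules of the two sides at ωB97M-V/def2-TZVP//B3LYP-D3(BJ)/def2-SVP in the gas phase.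

What do we find at the top of the climb? The optimised structure has a single imaginary frequency of 390i cm-1, and the path has a single stage.

The forming bond comes next, and the computed structures show C8-C6 at 1.43 Å at the product end of the path and C8-C6 at 1.63 Å at the transition state. The forecast of 1.85 Å for C8-C6 is 0.22 Å longer than the calculated value. Now the breaking bond, where the computed path has C8-N9 at 1.38 Å at the reactant end of the path and C8-N9 at 1.79 Å at the transition state. The forecast of 1.80 Å for C8-N9 is 0.01 Å longer than the calculated value and counts as a hit.

We can also ask how the two bonds share the motion across the saddle point. Of the stretching of the two forming and breaking bonds in the imaginary mode, C8-C6 makes up 17%; of the stretching of the two forming and breaking bonds in the imaginary mode, C8-N9 makes up 83%.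

Last comes the look of the saddle point along the path. By bond order is meant the Wiberg bond order in the IAO basis, by charge the IAO charge, at B3LYP-D3(BJ)/def2-SVP. With that on the board, we can ask how far the two bonds have come. The saddle point carries a C8-C6 bond order of 0.70 at the transition state and a C8-N9 bond order of 0.44. C8-C6 has made 63% of its change in bond order, and C8-N9 has made 60% of its change in bond order. The two forming and breaking bonds have made 61% of their change in bond order on average, alongside a synchronicity of 0.97 at the transition state. The blind forecast that the transition state would be central does not hold: this is a late transition state.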